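`COC[C@@H:3]1[CH:9]=[C:7](C)[O:2]1>>COC/[CH:3]=[CH:9]/[C:7](C)=[O:2]`

`C[C:7]1=[CH:9][C@@H:3](c2ccncc2)[O:2]1>>C[C:7](/[CH:9]=[CH:3]/c1ccncc1)=[O:2]`

One class holds both reactions shown: taken from left to right as drawn, either one is a four-electron ring opening of a 2H-oxete.

The group on C3 is the one change between the two: a methoxymethyl group in the methoxymethyl member, a 4-pyridyl group in the 4-pyridyl member. On the left-hand side of each reaction stands an oxete, a four-membered ring of O2, C3, C9 and C7 with a double bond between C7 and C9. On the right-hand side stands an open chain, a ketone whose carbonyl carbon is C7, with C9 and C3 continuing the chain. In both members O2-C3 breaks, and the right-hand side has no bond between these two atoms. C7-C9 drops to a single bond. O2-C7 rises to a double bond, the carbonyl. C9-C3 rises to a double bond. The varied group stands directly on C3, an atom whose bonds change, on both sides of the arrow: in the oxete it is attached to the ring carbon bound to O2, and in the chain to the end of the new double bond. The methoxymethyl group is attached through its methylene carbon, the 4-pyridyl group through the pyridine carbon opposite the nitrogen.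

Right-hand side less left-hand side, taken between the reactant and the product, each at its lowest located minimum: that is either member's reaction energy; lower means more negative or less positive, and a lower member is named only where the two differ by more than 1.0 kcal/mol; what is compared throughout is the electronic reaction energy at B3LYP-D3(BJ)/def2-SVP; in the solvent model no structure is relaxed again: reactants and products stand as optimised in the gas phase.

In the gas phase the reaction energy of the methoxymethyl member is -28.1 kcal/mol and that of the 4-pyridyl member -30.8 kcal/mol, so that the 4-pyridyl member lies 2.7 kcal/mol lower.

For the reaction energy in a conductor-like polarizable continuum model of toluene the calculation returns -28.9 kcal/mol for the methoxymethyl member and -31.7 kcal/mol for the 4-pyridyl member; the 4-pyridyl member's reaction energy is the lower of the two, by 2.8 kcal/mol.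

The difference, the 4-pyridyl member's reaction energy less the methoxymethyl member's, is what a formal exchange would cost or give: the 4-pyridyl member's reaction forwards together with the methoxymethyl member's backwards.

Between the gas phase and the conductor-like model of toluene the shifts in reaction energy are -0.8 kcal/mol for the methoxymethyl member, -0.9 kcal/mol for the 4-pyridyl member; that takes the difference from -2.7 kcal/mol to -2.8 kcal/mol: a change of 0.1 kcal/mol.

In this class, where 368 pairs of 264 reactions are counted, by size, reaction energies shift by 0.5 kcal/mol in the median and differences change by 0.3 kcal/mol; eight in ten differences change by no more than 0.6 kcal/mol; of 303 pairs with a lower member in the gas phase, that member is still the lower in the conductor-like model of toluene in 295, the other one in none, and the call is too close in 8; that count includes this pair.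

On a further pair from this class, take the difference as it stands in the gas phase and use that value in the conductor-like model of toluene: eight pairs out of ten stay within 0.6 kcal/mol; of the 303 ranked pairs the ranking survives in 295; one reaction energy alone shifts by 0.5 kcal/mol in the median, more than the 0.3 kcal/mol of a difference but short of double; agreement between the two settings is counted; the accuracy of the continuum model is a separate matter.

This pair: a change of 0.1 kcal/mol in the difference, within the 0.6 kcal/mol that covers eight pairs in ten; the ranking is the same both times: the 4-pyridyl member lies lower in the gas phase and in the conductor-like model of toluene.

How often such an estimate holds was counted on some computed cases of the class; for further cases it may hold less often.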